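Start at the reactant end of the path, with the whole labelled reaction in front of you: `N#CC[C:2]1(CC#N)[CH:4]=[CH:6][CH:10]=[CH:1][CH2:7][S:8]1(=O)=O>>N#CC[C:2](CC#N)=[CH:4]/[CH:6]=[CH:10]\[CH:1]=[CH2:7].O=[S:8]=O`.

Read the left side with me. You have one ring, and it has seven members: six carbons and one sulfur. Walk round it from the sulfur, S8. Its neighbour on one side is C2, which carries two cyanomethyl groups. Next come C4 and C6, joined by a double bond, then C10 and C1, joined by a second double bond, and then C7, a methylene group bonded to S8. S8 itself carries two oxygens, each drawn with a double bond.

Now the right side. S8 stands apart with its two oxygens as sulfur dioxide, and the six carbons form an open chain from C2 to C7. C2 still carries both cyanomethyl groups. What kind of step is this? The step drawn here, read from left to right, is a cheletropic loss of sulfur dioxide from a 2,7-dihydrothiepine 1,1-dioxide to a hexa-1,3,5-triene whose middle double bond is cis along the chain.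

Compare the two sides bond by bond, and you can list what must change. Two bonds break: C2-S8 and C7-S8. C2-C4 rises to a double bond, C6-C10 rises to a double bond, and C1-C7 rises to a double bond. C4-C6 drops to a single bond, and C10-C1 drops to a single bond.

You need two conventions for the walk along the path. Energies are given in electronic energy at B3LYP-D3(BJ)/def2-SVP in the gas phase, unless something else is named, and a barrier is counted from the minimum at the reactant end of the path. Likewise, by bond order is meant the Wiberg bond order in the IAO basis, by charge the IAO charge. The path has a single stage.

Keep your eye on S8 and its bonds to C2 and C7: at 24% of the stretch of the path in which the bonds change the electronic energy at B3LYP-D3(BJ)/def2-SVP in the gas phase is 13.4 kcal/mol above the minimum at the reactant end of the path, with C2-S8 at 2.03 Å (bond order 0.56), C7-S8 at 2.17 Å (0.51).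

Where does the transition state lie? The transition state lies at 47% of the stretch of the path in which the bonds change. What do C2-S8 and C7-S8 look like there? At 47% of the stretch of the path in which the bonds change the electronic energy at B3LYP-D3(BJ)/def2-SVP in the gas phase is 19.0 kcal/mol above the minimum at the reactant end of the path, with C2-S8 at 2.26 Å (bond order 0.33), C7-S8 at 2.44 Å (0.24).

And what barrier does that make for the step? The calculation gives a 19.0 kcal/mol barrier in electronic energy above the minimum at the reactant end of the path at B3LYP-D3(BJ)/def2-SVP in the gas phase. Next to it stands a 34.7 kcal/mol barrier in electronic energy above the minimum at the reactant end of the path at ωB97M-V/def2-TZVP//B3LYP-D3(BJ)/def2-SVP in the gas phase.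

How far have the two breaking bonds changed there? The two breaking bonds have made 60% of their change in bond order at the transition state, on average: by that measure (under 40% early, over 60% late) it is central; where it lies on the way, in per cent of the stretch, is another measure.

Beyond the saddle point, stay with S8, C2 and C7: at 97% of the stretch of the path in which the bonds change the electronic energy at B3LYP-D3(BJ)/def2-SVP in the gas phase is 11.0 kcal/mol above the minimum at the reactant end of the path, with C2-S8 at 2.75 Å (bond order 0.07), C7-S8 at 2.92 Å (0.03). At 97% of that stretch the path is not yet at its end: the energy there lies 5.4 kcal/mol above the minimum at the product end of the path. For the reaction you get a 5.6 kcal/mol reaction energy in electronic energy between the minima at the two ends of the path at B3LYP-D3(BJ)/def2-SVP in the gas phase. On the same geometries the more reliable ωB97M-V/def2-TZVP puts this step's reaction energy about 5 kcal/mol higher than B3LYP-D3(BJ)/def2-SVP does, which would make it about +11 kcal/mol.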